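`O=C(C(F)(F)F)[C:9]1=[C:10](c2ccccc2)[O:4][C:7](=[O:3])[C:6]1=[O:2]`

Study notes on one saddle point and what its barrier means.

C10 carries the phenyl group and C9 carries the trifluoroacetyl group. C7 holds the carbonyl oxygen O3 and is bonded to the ring oxygen O4 on one side and to C6 on the other. C6 holds the carbonyl oxygen O2 and is bonded to C9. The reactant is a five-membered ring with one oxygen in it.

The reaction as drawn: `O=C(C(F)(F)F)[C:9]1=[C:10](c2ccccc2)[O:4][C:7](=[O:3])[C:6]1=[O:2]>>[O+:3]#[C-:7].O=C(C(F)(F)F)[C:9]([C:10](c1ccccc1)=[O:4])=[C:6]=[O:2]`.

The step drawn here, read from left to right, is a loss of carbon monoxide from a furan-2,3-dione to an alpha-oxoketene.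

Reading the drawing, O4-C7 breaks and C7-C6 breaks, and these two breaks release C7 with O3 as a separate small molecule. C7-O3 goes from a double bond as drawn to a triple bond. O4-C10 rises to a double bond, C6-C9 rises to a double bond, and C9-C10 drops to a single bond. The open ring keeps the phenyl group and the trifluoroacetyl group.

How high is the barrier to all this? From which point is it counted, at which level and in which medium? How far does the number move when one of these choices changes?

Convention for these notes: energies are given in electronic energy at ωB97M-V/def2-TZVP//B3LYP-D3(BJ)/def2-SVP in the gas phase, unless something else is named, and a barrier is counted from the reactant at its lowest located minimum.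

The calculation finds a barrier in electronic energy above the reactant at its lowest located minimum at ωB97M-V/def2-TZVP//B3LYP-D3(BJ)/def2-SVP in the gas phase that comes to 26.8 kcal/mol.

Start with the zero. One molecule goes in, so there is no complex of two partners to count from. The path does have a minimum at its reactant end, a starting point of its own, and this zero carries a barrier in electronic energy above the minimum at the reactant end of the path at ωB97M-V/def2-TZVP//B3LYP-D3(BJ)/def2-SVP in the gas phase that comes to 26.8 kcal/mol.

Now hold the geometries and change the level: the barrier in electronic energy above the reactant at its lowest located minimum in the gas phase, always with the saddle point and the minima on both sides as optimised at B3LYP-D3(BJ)/def2-SVP, comes to 30.4 kcal/mol at B3LYP-D3(BJ)/def2-SVP, 25.4 kcal/mol at B3LYP-D3(BJ)/def2-TZVP, 27.8 kcal/mol at M06-2X/def2-TZVP, 29.5 kcal/mol at ωB97X-D/def2-TZVP and 26.8 kcal/mol at ωB97M-V/def2-TZVP.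

Each of these can also be set against the level of the geometry itself. Set against B3LYP-D3(BJ)/def2-SVP, B3LYP-D3(BJ)/def2-TZVP//B3LYP-D3(BJ)/def2-SVP lowers the barrier, counted from the reactant at its lowest located minimum, by 5.0 kcal/mol, both in electronic energy in the gas phase. Set against B3LYP-D3(BJ)/def2-SVP, M06-2X/def2-TZVP//B3LYP-D3(BJ)/def2-SVP lowers the barrier, counted from the reactant at its lowest located minimum, by 2.6 kcal/mol, both in electronic energy in the gas phase. Set against B3LYP-D3(BJ)/def2-SVP, ωB97X-D/def2-TZVP//B3LYP-D3(BJ)/def2-SVP moves the barrier, counted from the reactant at its lowest located minimum, by 0.9 kcal/mol, which counts as about the same, both in electronic energy in the gas phase.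

The medium comes last, with two continuum models for each of two solvents. Going from the gas phase to a conductor-like polarizable continuum model of acetonitrile at B3LYP-D3(BJ)/def2-SVP, in electronic energy, raises the barrier, counted from the reactant at its lowest located minimum, by 1.9 kcal/mol, and going from the gas phase to the SMD (solvation model based on density) continuum model of acetonitrile at B3LYP-D3(BJ)/def2-SVP, in electronic energy, raises the barrier, counted from the reactant at its lowest located minimum, by 3.1 kcal/mol. Going from the gas phase to a conductor-like polarizable continuum model of toluene at B3LYP-D3(BJ)/def2-SVP, in electronic energy, moves the barrier, counted from the reactant at its lowest located minimum, by 1.0 kcal/mol, which counts as about the same, and going from the gas phase to the SMD (solvation model based on density) continuum model of toluene at B3LYP-D3(BJ)/def2-SVP, in electronic energy, raises the barrier, counted from the reactant at its lowest located minimum, by 2.2 kcal/mol.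

Now where the step leads, with the ring gone and two molecules in its place. The path ends with a 17.5 kcal/mol reaction energy in electronic energy between the minima at the two ends of the path at B3LYP-D3(BJ)/def2-SVP in the gas phase. The calculation also has an 8.5 kcal/mol reaction energy in electronic energy between the minima at the two ends of the path at ωB97M-V/def2-TZVP//B3LYP-D3(BJ)/def2-SVP in the gas phase.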